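In the step `[H]/N=[C:2]1\[C-:4](C)[C:7](C)(C)[NH2+:1]1>>[H]/N=[C:2](\[C:4](C)=[C:7](C)C)[NH2:1]`, two methyl groups sit on C7, one methyl group sits on C4, an imino group is joined to C2 by an exocyclic double bond, and N1 carries two hydrogens. What changes in this step is this: a carbon-nitrogen bond breaks and a carbon-carbon single bond becomes a double bond; the class of this step holds steps that start from one molecule, taken from a public data set and computed anew, that share one pattern of such changes with it. The class takes in which changing bonds share an atom and leaves out all else in a structure; in size the members go up to 10 non-hydrogen atoms. The reactant is overall neutral, a four-membered ring of three carbons and one nitrogen, in which N1 is bonded to C2 and C7, and C4 lies between C2 and C7. Two ring atoms carry formal charges: N1 is a positively charged nitrogen and C4 a negatively charged carbon, placed across the ring from each other. C7 is a saturated carbon whose four neighbours are N1, C4 and the two methyl carbons. C7-N1 breaks, so the ring opens, and C4-C7 rises to a double bond. At the saddle point the reacting atoms form a ring of four atoms. The product is an open chain with no formal charges: N1 is now a neutral amino group on C2, and C4 and C7 are the two alkene carbons, each bonded to three carbons. Geometries from B3LYP-D3(BJ)/def2-SVP; on them electronic energies in the gas phase, barriers from the minimum at the reactant end of the path. This step's barrier reads 12.5 kcal/mol at B3LYP/def2-SVP and 12.6 kcal/mol at B3LYP-D3(BJ)/def2-SVP, a move by +0.1 kcal/mol. Of its class 87 steps are computed alike: for them that move has a median of +0.2 kcal/mol, and eight of ten lie between -0.1 kcal/mol and +0.5 kcal/mol: this step lies inside that span. In the median the class hardly moves, by +0.2 kcal/mol: what matters is the allowance; for a next step computed alike expect the barrier at B3LYP-D3(BJ)/def2-SVP within 0.3 kcal/mol of its barrier at B3LYP/def2-SVP plus the class's median: it held in eight of ten or more of these steps. This step itself: 12.5 kcal/mol at B3LYP/def2-SVP against 12.6 kcal/mol at B3LYP-D3(BJ)/def2-SVP, 0.1 kcal/mol apart; with the median added 12.7 kcal/mol, 0.1 kcal/mol apart: within the allowance. This step is one of the 87 steps counted.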